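The forecaster pictured a four-centre swap as soon as it saw the two reactants. The reactants are the small imine `C=N` and the amino ester `COC(=O)CN`, and the single product is `CONCC(=O)CN`. With labels the step is `[NH:3]=[CH2:2].C[O:5][C:8](=O)CN>>C[O:5][NH:3][CH2:2][C:8](=O)CN`. Reading the drawn structures, C2-C8 forms, N3-O5 forms and C8-O5 breaks, and the four reacting atoms make a ring of four at the transition state. The methoxy oxygen O5 sits on the carbonyl carbon C8 in the ester and on the nitrogen N3 in the product.

The forecaster reasoned that the groups around the reacting atoms would give the step little help. It thought the carbonyl carbon should welcome attack, but it judged that the imine carbon would be a weak nucleophile. The forecaster argued that an alkoxy oxygen would be a poor leaving group from a neutral ester. It also reasoned that the new nitrogen-oxygen bond should be weak next to the carbon-oxygen bond given up, so the product was expected to lie above the reactants. A four-membered cyclic transition state was expected to have poor orbital overlap, so the forecaster concluded that the barrier should be large. The forecaster reasoned that an uphill step would need much bond reorganisation at the top, so it expected a central transition state. The forming carbon-carbon bond was expected to be clearly long there, and the breaking carbon-oxygen bond was expected to be stretched past a single bond. Bond making and bond breaking should be in balance, in the forecaster's view.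

The energies are electronic energies at B3LYP-D3/TZVP in the gas phase, each side as the set optimised it, each molecule on its own: the energies and the saddle point come from the RGD1 data set, which assigned the saddle point to this reaction with a trained classifier and reports no path followed from it at a DFT level. Ours are the bond orders (Wiberg, IAO basis) and the IAO charges, at B3LYP-D3(BJ)/def2-SVP on the set's geometries.

What does the four-membered ring look like at the saddle point? The calculation gives lengths of 1.83 Å for C2-C8 and 2.00 Å for N3-O5 and 1.89 Å for C8-O5 at the transition state. The bond orders tell how much of each bond is there: the calculation finds a C2-C8 bond order of 0.55, an N3-O5 bond order of 0.41 and a C8-O5 bond order of 0.42. The imine bond inside the ring shows a C2-N3 bond order of 1.37. On how far each changing bond has come: C2-C8 stands at 58% of its change in bond order, and C8-O5 stands at 61% of its change in bond order. For the nitrogen-oxygen contact, N3-O5 stands at 42% of its change in bond order. On the two new bonds: C2-C8 is further along than N3-O5 at the transition state. On the carbon-carbon bond and the ester bond: C8-O5 and C2-C8 are about equally far along at the transition state. Over the whole ring, on average the three forming and breaking bonds stand at 54% of their change in bond order at the transition state. The charges on the ring atoms come out as 0.43 e on C8, -0.45 e on O5 and -0.27 e on N3.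

Now the energies. For the forward direction the calculation gives a barrier above the separate reactants that comes to 78.0 kcal/mol. Between the two sides it gives a 29.3 kcal/mol reaction energy. For the way back it gives a reverse barrier of 48.7 kcal/mol above the product.

That leaves the four items to set side by side. On the position of the saddle point: the blind forecast that the transition state would be central holds: this is a central transition state. On the ester bond: the blind forecast of 1.85 Å for C8-O5 at the transition state was 0.04 Å too short, which counts as a hit. On the carbon-carbon bond: the forecast of 2.05 Å for C2-C8 was 0.22 Å too long. On the height of the climb: the blind forecast of 48.0 kcal/mol for the barrier was 30.0 kcal/mol too low.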